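The starting molecule is an open chain: a methoxy group and an amino group share one nitrogen, which is singly bonded to the nitrogen of a carbon-nitrogen double bond whose carbon carries a hydrogen and another amino group. In the product the methoxy group stands on that carbon. The labelled reaction is `C[O:5][N:7](N)/[N:4]=[CH:2]/N>>C[O:5][CH:2](N)/[N:4]=[N:7]/N`. C2-O5 forms and N7-O5 breaks, and the reacting atoms make a ring of four at the transition state.

The IAO charges on the labelled atoms, at B3LYP-D3(BJ)/def2-SVP, in e, each at the reactant end of the path, at the transition state and at the product end: C2 0.16, 0.21, 0.28; N4 -0.32, -0.31, -0.26; N7 0.07, 0.04, -0.01; O5 -0.34, -0.59, -0.41.

O5 is the methoxy oxygen, the atom that keeps its methyl group while it changes its other neighbour, and of the three places it is at the transition state that O5 is most negative: by 0.25 e against the reactant end of the path, by 0.18 e against the product end. Taken together, the labelled atoms bear more charge, whatever its sign, at the transition state than at either end of the path.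

Once more in the order reactant end of the path, transition state, product end, the bonds that change have these Wiberg orders (IAO basis, at B3LYP-D3(BJ)/def2-SVP): C2-O5 0.02, 0.21, 0.92; N7-O5 0.89, 0.27, 0.02; C2-N4 1.72, 1.36, 0.97; N7-N4 1.00, 1.32, 1.75.

N7-O5 is the bond from the methoxy oxygen to the nitrogen that also holds an amino group, and C2-O5 is the new link to the carbon next to the other amino group; at the transition state N7-O5, which breaks, has gone through 71% of its change in bond order, the most among the bonds that form or break, and C2-O5, which forms, through 21%, the least. A synchronicity of 1 would mean that the bonds that form or break (C2-O5 and N7-O5) have all gone through the same share of their change in bond order at the transition state; it is 0.45, and the bonds that only change their order are not counted in it.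

Added up over the changing bonds that end at one atom, the Wiberg orders at the reactant end of the path, at the transition state and at the product end come to: O5 (C2-O5 and N7-O5): 0.91, 0.48, 0.94, lowest at the transition state. Where a labelled atom with two or more changing bonds is more negative at the transition state than at either end of the path, the sum of these bonds' orders is lowest at the transition state, by 0.10 or more against both ends, in 95 of every 100 such atoms in the steps computed for this set as this one was, neither lowest nor highest by that much in 5, and highest in 0; O5 belongs to the 95 with the lowest sum at the transition state.

For the passage of the methoxy group from nitrogen to carbon the calculation gives a 22.4 kcal/mol barrier in electronic energy above the minimum at the reactant end of the path at ωB97M-V/def2-TZVP//B3LYP-D3(BJ)/def2-SVP in the gas phase.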